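`C=[C:5](C)[O:1]C.N/[CH:8]=[CH:9]\N`

The two reactions differ in one group: the substituent on C8 is an amino group in `N/[CH:8]=[CH:9]\N` and a methyl group in `C/[CH:8]=[CH:9]\N`. The other reactant, `C=C(C)OC`, is common to both. C8 is itself a reacting atom. In the amino member, `C=[C:5](C)[O:1]C.N/[CH:8]=[CH:9]\N>>C=[C:5](C)[CH:8](N)[CH:9](N)[O:1]C`, the bond C5-C8 forms and C8 takes up the carbon that O1 gives away; O1-C9 forms and C5-O1 breaks, and the reacting atoms form a ring of four atoms at the transition state. The methyl member has the same list of bonds.

What has to be known? How high is each barrier? How long are the three bonds at each saddle point, and which has come furthest? Where does each step finish in energy?

Before any energy, the convention: unless something else is named, an energy here is an electronic energy at B3LYP-D3/TZVP in the gas phase, and a barrier is counted from the separate reactants, each as the data set optimised it on its own. The energies are the RGD1 data set's own, at B3LYP-D3/TZVP; the set assigned each saddle point to its reaction with a trained classifier and reports no path followed from any of them at a DFT level; bond orders and charges are ours, at B3LYP-D3(BJ)/def2-SVP on the data set's geometries.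

On the barriers, the calculation finds that going from the methyl member to the amino member lowers the barrier in electronic energy at B3LYP-D3/TZVP in the gas phase (above the separate reactants, each as the data set optimised it on its own) by 4.3 kcal/mol, from 49.6 kcal/mol to 45.3 kcal/mol.

The changed group stands on C8. The bond to ask about next is C5-C8, and a word on bond orders is needed here: the bond orders are of Wiberg's kind, in the IAO basis, at B3LYP-D3(BJ)/def2-SVP on the data set's geometries. Side by side, the two members are about the same in the C5-C8 distance, the mean share of their change in bond order that the three forming and breaking bonds have made and the synchronicity, all at the transition state. Within the amino member, at the transition state of the amino member, C5-C8 is further along than C5-O1, and C5-O1 is further along than O1-C9 at the transition state of the amino member. Within the methyl member, at the transition state of the methyl member, C5-C8 is further along than C5-O1, and at the transition state of the methyl member, O1-C9 is less advanced than C5-O1. As to position, the transition state is central in both members.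

C5 also holds the breaking bond. How long is it in each optimised saddle point? The computed geometries say that C5-O1 at the transition state of the methyl member, 1.78 Å, is longer than that bond at the transition state of the amino member, 1.72 Å.

That leaves C9, the neighbour of C8, and the oxygen it receives. For this contact, O1-C9 at the transition state of the methyl member, 2.37 Å, is longer than that bond at the transition state of the amino member, 2.28 Å.

Does the product side tell the two members apart? In the calculation, the reaction energy in electronic energy at B3LYP-D3/TZVP in the gas phase (between the molecules of the two sides, each as the data set optimised it on its own) for the methyl member, -19.8 kcal/mol, and that for the amino member, -19.9 kcal/mol, are about the same.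

Which length at the transition state goes with the barrier?

In this pair the lower barrier in electronic energy at B3LYP-D3/TZVP in the gas phase goes with the shorter O1-C9 distance at the transition state.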